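How high is the barrier when a rhodium hydride hands its hydrogen to an alkene held on the metal? The step is this: `[RhH:4]<-1(<-[P](C)(C)C)(<-[CH2:3]=[CH:1]1C/N=C(\c1cn(CC=C)c(=O)cc1)c1ccc(cc1O)OC)(<-[C-]#[O+])<-[C-]#[O+]>>[Rh:4](<-[C-]#[O+])(<-[C-]#[O+])(<-[P](C)(C)C)[C@@H:1]([CH3:3])C/N=C(\c1ccc(=O)n(CC=C)c1)c1c(O)cc(OC)cc1` The source of geometries and energies is OrbMol v2, which is a neural network potential. The metal Rh4 carries H4 and holds the alkene carbons C1 and C3 side-on. The ligands on Rh4 at the start include trimethylphosphine and two carbon monoxide ligands. C3 is the terminal methylene carbon of the alkene, and C1 bears the chain that runs through a methylene group to the imine nitrogen. The imine carbon holds a pyridone ring and a benzene ring. The pyridone ring has a carbonyl group and, on its ring nitrogen, an allyl group whose terminal alkene stays off the metal. The benzene ring has a hydroxyl group beside the imine carbon and a methoxy group opposite that carbon. Which carbon takes the hydrogen, and what happens to its tie to the metal? As drawn, C3-H4 forms, and Rh4-H4 and Rh4-C3 break. The change drawn is an insertion of an alkene into a rhodium-hydrogen bond that gives the branched alkyl. In the product form Rh4 carries the alkyl through C1, a stereocentre, with C3 now a methyl group and the phosphine and carbonyl ligands still on the metal. What must the alkene do before the hydrogen reaches it? At the start the alkene lies across the line from Rh4 to H4, so its turn is part of the climb. How far along are the bonds at the top of the climb? Rh4-H4 is 1.56 Å in the reactant form and 1.62 Å at the saddle point, and at the saddle point C3-H4 is 1.62 Å, in the product form 1.09 Å. At the saddle point Rh4-C3 measures 2.26 Å, and at the transition state Rh4-C1 stands at 2.15 Å. At the transition state C1-C3 measures 1.42 Å; it is 1.39 Å in the reactant form and 1.53 Å in the product form. The angle C1-Rh4-H4 is 78° at the transition state, and the angle Rh4-H4-C3 measures 88° at the saddle point. How much energy does the climb take, and how much does the whole step release? OrbMol v2 aims to copy ωB97M-V/def2-TZVPD; a small network taught at this level on like steps corrected the electronic energies. The electronic energies contain no zero-point energy, while a hydrogen moves in this step. Gas-phase electronic energy is meant, counted from the starting form. This step has an activation barrier of 14.4 kcal/mol. The barrier is that of one initial conformer. The step ends 5.9 kcal/mol below its start, which leaves a return barrier of 20.3 kcal/mol. Forms with the ligands rearranged were not computed. Only this step of the cycle was computed.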